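`c1ccc([N-:7][N+:5]#[CH:4])cc1.FC(F)(F)C[C:2]#[CH:3]>>FC(F)(F)C[c:2]1[cH:4][n:5][n:7](-c2ccccc2)[cH:3]1`

`Cl[C:4]#[N+:5][N-:7]c1ccccc1.FC(F)(F)C[C:2]#[CH:3]>>FC(F)(F)C[c:2]1[c:4](Cl)[n:5][n:7](-c2ccccc2)[cH:3]1`

Taken from left to right as drawn, the one reaction is a 1,3-dipolar cycloaddition of a nitrile imine to an alkyne and so is the other.

A single group separates the two drawings: the atom C4 carries a hydrogen atom in the hydrogen member and a chlorine atom in the chloro member. The left-hand side of each reaction holds two molecules. One is the nitrile imine, a chain of C4, N5 and N7 with a phenyl group on N7; a triple bond joins C4 and N5, N5 bears a positive formal charge and N7 a negative one. The other is the alkyne, with a triple bond between C2 and C3, a hydrogen atom on C3 and a trifluoroethyl group on C2. The right-hand side of each reaction is one neutral molecule, built around a five-membered ring of three carbon and two nitrogen atoms. The right-hand side has two bonds that the left-hand side lacks: the new bond C4-C2 and the new bond N7-C3. These close the ring, which runs C4, N5, N7, C3, C2. None of the drawn bonds breaks. C4-N5 and C2-C3, triple on the left-hand side, stand as ring bonds on the right-hand side, and the formal charges on N5 and N7 are gone. The changed group sits directly on C4, an atom whose bonds change: on the left-hand side at the end of the chain, on the right-hand side on the ring carbon between N5 and C2.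

Structures are not part of the comparison: reactants and products are those optimised at B3LYP-D3(BJ)/def2-SVP for both levels; which member has the lower, that is the more negative, reaction energy is said only for differences above 1.0 kcal/mol; what is compared throughout is the electronic reaction energy in the gas phase; a reaction energy is, for both members, the difference between the separate, relaxed molecules of the two sides, left-hand side subtracted from right-hand side.

Taken at M06-2X/def2-TZVP, the reaction energy is -107.3 kcal/mol in the hydrogen member's case and -114.1 kcal/mol in the chloro member's; the difference comes to 6.8 kcal/mol, and the lower value belongs to the chloro member.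

The hydrogen member's reaction energy at ωB97M-V/def2-TZVP amounts to -111.4 kcal/mol, the chloro member's to -118.4 kcal/mol: a difference of 7.0 kcal/mol, and the chloro member lies lower.

The difference, the chloro member's reaction energy less the hydrogen member's, is what a formal exchange would cost or give: the chloro member's reaction forwards together with the hydrogen member's backwards.

From M06-2X/def2-TZVP to ωB97M-V/def2-TZVP, -4.1 kcal/mol is the shift of the hydrogen member's reaction energy and -4.3 kcal/mol that of the chloro member's; the difference was -6.8 kcal/mol and becomes -7.0 kcal/mol: a change of 0.2 kcal/mol.

In this class, where 114 pairs of 136 reactions are counted, the median sizes are 4.3 kcal/mol for the shift of a reaction energy and 0.3 kcal/mol for the change of a difference; in eight pairs out of ten the change stays at 0.6 kcal/mol or less; of 89 pairs with a lower member at M06-2X/def2-TZVP, that member is still the lower at ωB97M-V/def2-TZVP in 85, the other one in none, and the call is too close in 4; this pair is part of that count.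

For one more pair from the class, the difference at M06-2X/def2-TZVP serves as the estimate at ωB97M-V/def2-TZVP, to within 0.6 kcal/mol eight times out of ten; the ranking is kept in 85 of 89 ranked pairs; for a single reaction energy the median shift is 4.3 kcal/mol, two times the difference's 0.3 kcal/mol or more; the accuracy of either level is not what these counts test.

This pair's own difference changes by 0.2 kcal/mol between the two settings, within the rule's 0.6 kcal/mol; the ranking is the same both times: the chloro member lies lower at M06-2X/def2-TZVP and at ωB97M-V/def2-TZVP.

How often such an estimate holds was counted on some computed cases of the class; for further cases it may hold less often.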